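The first thought on seeing `c1cc(ncc1OC(F)F)C(=O)N[c:1]1ccc(F)[c:5]([C@@]2(Cn3nc(C#N)cc3C(=N2)N)C)[cH:7]1.[CH3:6]>>O(C(F)F)c1ccc(C(=O)N[C:1]2C=CC(F)=[C:5]([C@H:7]2[CH3:6])[C@]2(C)Cn3nc(cc3C(=N2)N)C#N)nc1` would be of a methyl radical attacking C7, the ring methine, to make a new sigma bond at C7-C6. The change drawn is an addition of a small carbon radical to a carbon of a six-membered aromatic ring.

What should this cost the ring? The forecaster reasoned that C7 would become tetrahedral and that the ring would give up its aromatic stabilization. That loss was expected to be the main electronic cost. The strong new carbon-carbon bond should offset it. The forecaster assumed a plain benzene ring as its yardstick, with a methyl radical that would be small, reactive and nearly neutral in polarity.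

What should the neighbours of C7 do to that yardstick? The forecaster argued that the lone pair of the amide nitrogen on C1 could stabilize the developing radical and lower the barrier slightly. The acyl group should reduce this donation. The fluorine and the ring substituent at C5 should have only small electronic effects. The quaternary center on C5 should hinder the approach a little and offset much of the gain. The electronic barrier should stay close to the benzene value.

What should the free energy add? The forecaster reasoned that joining two fragments in the gas phase would cost translational and rotational entropy of the methyl radical. A rise in zero-point energy should add to that cost.

And the forming bond? The forecaster expected an early transition state with a long forming bond. The methyl group should be only slightly pyramidalized, and C7 should be only slightly puckered out of the ring plane.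

How high is the barrier in the calculation? For the energies, barriers start from the isolated molecules, in gas-phase free energy (Grimme's treatment of low modes, at 298 K and 1 atm). The origin of the coordinates and energies is a neural network potential, OrbMol v2. This step has a 16.5 kcal/mol barrier. The blind forecast of 19.0 kcal/mol for the barrier lies 2.5 kcal/mol over the calculated value. The barrier comes from one initial conformer.

What separates the two sides of the step? The balance is a reaction energy that comes to -5.4 kcal/mol between the separated, relaxed molecules of both sides.

How do the two ring bonds at C7 compare across the three pictures? The reactant has a C7-C1 distance of 1.39 Å at the start of the path and a C5-C7 distance of 1.39 Å in the path's first minimum. The transition state has C7-C1 at 1.41 Å at the saddle and a C5-C7 distance of 1.42 Å at the saddle point. The product has C7-C1 measuring 1.50 Å at the path's end and a C5-C7 distance of 1.51 Å in the path's last minimum.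

Now the new bond itself. The product has C7-C6 measuring 1.55 Å at the path's product end. The transition state has a C7-C6 length of 2.20 Å at the saddle. The guess of 2.28 Å for C7-C6 is 0.08 Å longer than the calculated value. The potential approximates ωB97M-V in def2-TZVPD. The energy of the separated reactants was raised by four tenths of a kcal/mol, a shift fitted to DFT on related steps.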